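`O=[N+]([O-])c1ccc([C@@:3]2(C(F)(F)F)[CH2:2][C:5](=O)[O:6]2)cc1`

I start with the ring, as drawn. C3 carries a trifluoromethyl group and a nitrophenyl group, and it is also bonded to C2 and O6. C2 is a methylene carbon. Its other ring neighbour is C5, the carbonyl carbon, and C5 closes the four-membered ring through O6. Here is the step as drawn: `O=[N+]([O-])c1ccc([C@@:3]2(C(F)(F)F)[CH2:2][C:5](=O)[O:6]2)cc1>>O=[C:5]=[CH2:2].O=[N+]([O-])c1ccc([C:3](C(F)(F)F)=[O:6])cc1`.

The step drawn here, read from left to right, is a [2+2] cycloreversion of a beta-lactone to a ketene and a carbonyl compound.

I commit to the bonds. Two bonds break: C2-C3 and O6-C5. C2-C5 rises to a double bond, and C3-O6 rises to a double bond. So the ring is gone at the end, and two separate molecules remain.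

What should this cost? The forecaster reasoned that both groups on C3 would pull electron density away from that carbon. It thought the new carbonyl pi bond would be comparatively weak. That should lower the payoff of fragmentation. The forecaster expected the two ring bonds lost to be worth more than the two pi bonds gained. Opening the ring would make up only part of that difference, and the step should stay clearly uphill.

Now the climb. The forecaster pictured a strongly asynchronous path with C2-C3 stretching first. It thought the aryl group would help carry a developing positive charge, while the trifluoromethyl group would oppose that charge. The ring should therefore not open easily. The barrier was expected to sit well above the reaction energy.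

I need real numbers now. The level is ωB97M-V/def2-TZVP//B3LYP-D3(BJ)/def2-SVP in the gas phase and the energies are given in electronic energy, unless something else is named; a barrier is counted from the reactant at its lowest located minimum. For this saddle point, the calculation finds a barrier in electronic energy above the reactant at its lowest located minimum at ωB97M-V/def2-TZVP//B3LYP-D3(BJ)/def2-SVP in the gas phase that comes to 57.5 kcal/mol. The blind forecast of 42.0 kcal/mol for the barrier in electronic energy above the reactant at its lowest located minimum at ωB97M-V/def2-TZVP//B3LYP-D3(BJ)/def2-SVP in the gas phase was 15.5 kcal/mol too low.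

Where does the count start? I take the minimum at the reactant end of the path as a starting point of its own, and from there I read a barrier in electronic energy above the minimum at the reactant end of the path at ωB97M-V/def2-TZVP//B3LYP-D3(BJ)/def2-SVP in the gas phase that comes to 57.5 kcal/mol.

Next question: how does the number depend on the level? Keeping the structures of the saddle point and of the minima on both sides as B3LYP-D3(BJ)/def2-SVP gave them, the barrier in electronic energy above the reactant at its lowest located minimum in the gas phase is 53.1 kcal/mol at B3LYP-D3(BJ)/def2-SVP, 52.2 kcal/mol at B3LYP-D3(BJ)/6-31G(d), 50.1 kcal/mol at B3LYP-D3(BJ)/def2-TZVP, 62.0 kcal/mol at ωB97X-D/def2-SVP and 57.5 kcal/mol at ωB97M-V/def2-TZVP. I go through the shifts one at a time. With the functional kept, set against B3LYP-D3(BJ)/def2-SVP, B3LYP-D3(BJ)/6-31G(d)//B3LYP-D3(BJ)/def2-SVP moves the barrier, counted from the reactant at its lowest located minimum, by 0.9 kcal/mol, which counts as about the same, both in electronic energy in the gas phase. Still with that functional, set against B3LYP-D3(BJ)/def2-SVP, B3LYP-D3(BJ)/def2-TZVP//B3LYP-D3(BJ)/def2-SVP lowers the barrier, counted from the reactant at its lowest located minimum, by 3.0 kcal/mol, both in electronic energy in the gas phase. Turning to another functional, set against B3LYP-D3(BJ)/def2-SVP, ωB97X-D/def2-SVP//B3LYP-D3(BJ)/def2-SVP raises the barrier, counted from the reactant at its lowest located minimum, by 8.9 kcal/mol, both in electronic energy in the gas phase.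

That leaves the place where the step leads. The path shows a reaction energy of 29.0 kcal/mol in electronic energy between the minima at the two ends of the path at ωB97M-V/def2-TZVP//B3LYP-D3(BJ)/def2-SVP in the gas phase. The same path shows a reaction energy of 25.8 kcal/mol in electronic energy between the minima at the two ends of the path at B3LYP-D3(BJ)/def2-SVP in the gas phase. The two sides show a reaction energy of 32.9 kcal/mol in electronic energy between the separate, relaxed molecules of the two sides at ωB97M-V/def2-TZVP//B3LYP-D3(BJ)/def2-SVP in the gas phase. The blind forecast of 20.0 kcal/mol for the reaction energy in electronic energy between the separate, relaxed molecules of the two sides at ωB97M-V/def2-TZVP//B3LYP-D3(BJ)/def2-SVP in the gas phase was 12.9 kcal/mol too low.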